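Which groups sit on or next to the reacting atoms? Read them off the reaction as drawn: `CC(C)/[CH:8]=[S+:6]/[O-:2].c1ccc([C:1]#[CH:3])nc1>>CC(C)[C@H:8]1[S:6][O:2][CH:3]=[C:1]1c1ccccn1`. The step drawn here, read from left to right, is a 1,3-dipolar cycloaddition of a sulfine (a thiocarbonyl oxide) to an alkyne.

Start with the sulfine on the left of the arrow. C8 carries an isopropyl group and one hydrogen, and a double bond joins it to S6. S6 bears the formal positive charge and is also joined to O2, which bears the formal negative charge. You can read these three atoms as a chain, with the isopropyl group at its carbon end and O2 as the terminal atom.

What stands at the two ends of the triple bond in the alkyne? C3 carries a hydrogen. C1 carries a pyridine ring, attached through the ring carbon next to the ring nitrogen. That nitrogen stands outside the list of atoms that react, and so does every other atom of the pyridine ring.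

Now, which bonds change? Two bonds form: C8-C1 and O2-C3. C8-S6 drops to a single bond, and C1-C3 drops to a double bond. The link between S6 and O2 is drawn as a single bond on both sides of the arrow.

What is new in the product? You get a five-membered ring of C8, S6, O2, C3 and C1, with no formal charge on S6 or O2. C8 is now a stereocentre bearing the isopropyl group and its hydrogen, and the pyridine ring stands on the ring's carbon-carbon double bond at C1.

Both barriers are electronic energies in the gas phase, counted from the separated molecules, on geometries from B3LYP-D3(BJ)/def2-SVP. Between B3LYP/def2-SVP and B3LYP-D3(BJ)/def2-SVP this step's barrier moves by -10.1 kcal/mol: from 17.8 kcal/mol to 7.7 kcal/mol. Over 511 steps of the class, computed alike, that change has a median of -8.9 kcal/mol; its middle eight tenths run from -10.6 kcal/mol to -6.8 kcal/mol: this step lies inside that span. Add the class's median to a barrier at B3LYP/def2-SVP: in eight of ten or more of these steps the sum lay within 2.1 kcal/mol of the barrier at B3LYP-D3(BJ)/def2-SVP; on a next step of the class allow for as much. For this step too the sum came within the allowance: 8.9 kcal/mol, 1.2 kcal/mol from its barrier at B3LYP-D3(BJ)/def2-SVP. Oxidised sulfur needs a larger basis than def2-SVP. B3LYP-D3(BJ)/def2-SVP puts this step's barrier too low: on the same geometries ωB97M-V/def2-TZVP gives 19.4 kcal/mol.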